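Seeing the two structures, the forecaster thought at once of a shared carbon-nitrogen-carbon frame. That frame runs through both sides of `C[O:4][CH:2](C)/[N:9]=[CH:7]/N>>C[O:4][CH:7](N)/[N:9]=[CH:2]/C`. On the left O4 is bonded to C2, which also carries a methyl group, and N9 is double-bonded to C7, which also carries an amino group. On the right O4 is bonded to C7, and the double bond from N9 goes to C2. The C7-O4 bond forms and C2-O4 breaks, while C7-N9 drops to a single bond and C2-N9 rises to a double bond.

The forecaster reasoned that the methoxy oxygen should bridge C2 and C7 across N9 on its way over. It pictured a substitution inside one molecule, with an oxygen close to an anion and a carbon close to a cation. The forecaster expected N9 to push electrons toward C2 as the oxygen left. The amino group on C7 was thought to oppose the attack at the receiving end. The forecaster judged the barrier from a small ring with a long, weak oxygen bridge and no solvent to help separate charge. The forecaster expected a small overall energy change and two partial carbon-oxygen bonds, so the transition state should be roughly symmetric. It expected both distances to be stretched by a like amount, with the forming C7-O4 a little longer than the breaking C2-O4, since C7 should be less electrophilic than C2. The forecaster concluded that the transition state would be central.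

Now to the calculation. The saddle point has a single imaginary frequency of 422i cm-1, and the path has a single stage.

Take the bond that has to break. O4 starts on C2, with a C2-O4 distance of 1.43 Å at the reactant end of the path. Stretched out at the saddle point, the optimised structure has a C2-O4 distance of 2.11 Å at the transition state. The forecast of 1.95 Å for C2-O4 was 0.16 Å too short.

On the receiving side there is a C7-O4 distance of 2.12 Å. The forecast of 2.02 Å for C7-O4 was 0.10 Å too short, which counts as a hit. The new bond ends up with a C7-O4 distance of 1.42 Å at the product end of the path. Set side by side, C7-O4 at the transition state, 2.12 Å, and C2-O4, 2.11 Å, are about the same.

Distances alone leave open how much bonding remains across the bridge. How far has each bond come? Charges are IAO charges and bond orders are Wiberg bond orders in the IAO basis, at B3LYP-D3(BJ)/def2-SVP. The two carbon-oxygen bonds stand at C7-O4 with a bond order of 0.31 at the transition state and C2-O4 with a bond order of 0.34. The frame carries C7-N9 with a bond order of 1.27 and C2-N9 with a bond order of 1.48. C7-O4 has covered 33% of the way to its product bond order, and C2-O4 has covered 66% of the way to its product bond order. The two forming and breaking bonds have made 49% of their change in bond order on average. The blind forecast that the transition state would be central holds: this is a central transition state.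

The two bonds still differ in their progress. C2-O4 is further along than C7-O4 at the transition state, with a synchronicity of 0.67 at the transition state. Of the stretching of the two forming and breaking bonds in the imaginary mode, C2-O4 makes up 55%.

The charges on the three atoms of the bridge come next, each read at both points of the path. O4 shows a charge of -0.41 e on O4 at the reactant end of the path and a charge of -0.56 e on O4 at the transition state. C7 shows a charge of 0.13 e on C7 at the reactant end of the path and a charge of 0.24 e on C7 at the transition state. C2 shows a charge of 0.20 e on C2 at the reactant end of the path and a charge of 0.17 e on C2 at the transition state.

Last comes the price of the move. Energies are given in electronic energy at ωB97M-V/def2-TZVP//B3LYP-D3(BJ)/def2-SVP in the gas phase, unless something else is named, and a barrier is counted from the minimum at the reactant end of the path. The two ends of the path are separated by a reaction energy of 5.1 kcal/mol in electronic energy between the minima at the two ends of the path at ωB97M-V/def2-TZVP//B3LYP-D3(BJ)/def2-SVP in the gas phase. For the step itself the calculation gives a barrier of 51.7 kcal/mol in electronic energy above the minimum at the reactant end of the path at ωB97M-V/def2-TZVP//B3LYP-D3(BJ)/def2-SVP in the gas phase. The blind forecast of 38.0 kcal/mol for the barrier in electronic energy above the minimum at the reactant end of the path at ωB97M-V/def2-TZVP//B3LYP-D3(BJ)/def2-SVP in the gas phase was 13.7 kcal/mol too low.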